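Which bonds change when this nitrile sulfide meets ethene, and how much does the barrier of the step depend on the calculation?

Let us begin patiently with the drawing itself, which sets the two molecules on the left and the ring on the right: `CC(=O)Oc1ccc([C:5]#[N+:3][S-:4])cc1.[CH2:2]=[CH2:8]>>CC(=O)Oc1ccc([C:5]2=[N:3][S:4][CH2:8][CH2:2]2)cc1`.

The step drawn here, read from left to right, is a 1,3-dipolar cycloaddition of a nitrile sulfide to an alkene.

Take the nitrile sulfide `CC(=O)Oc1ccc([C:5]#[N+:3][S-:4])cc1` and read along its reacting chain. C5 is joined by a triple bond to N3, which carries a positive formal charge, and N3 is joined to S4, which carries a negative formal charge and has no further neighbour. The one substituent at the reacting chain stands on C5: a benzene ring. At the para position of that ring sits an acetate group, bound to the ring through its oxygen atom. This ester group lies several bonds away from C5. The partner `[CH2:2]=[CH2:8]` is plain ethene, with C2 and C8 as its two methylene ends, joined by a double bond. Each of these carbons carries two hydrogens and no substituent.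

Now follow the labels across the arrow. Two bonds form: C5-C2 and S4-C8. C5-N3 drops to a double bond, and C2-C8 drops to a single bond. N3 and S4 stay bonded to each other, by a bond drawn single on both sides.

The product `CC(=O)Oc1ccc([C:5]2=[N:3][S:4][CH2:8][CH2:2]2)cc1` holds a new five-membered ring of three carbons, one nitrogen and one sulfur. In it C5 bears the aryl group, and N3 and S4 have lost their formal charges.

Geometries from B3LYP-D3(BJ)/def2-SVP; on them electronic energies in the gas phase, barriers from the separated molecules.

-6.7 kcal/mol: by so much this step's barrier moves from B3LYP/def2-SVP, 10.6 kcal/mol, to B3LYP-D3(BJ)/def2-SVP, 3.9 kcal/mol.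

The 453 steps of its class computed alike show -9.6 kcal/mol in the median for that change, eight of ten between -11.5 kcal/mol and -7.5 kcal/mol: this step lies over the upper end of that span.

A next step of this class computed alike: its barrier at B3LYP/def2-SVP plus the class's median, give or take 2.1 kcal/mol, is what to expect at B3LYP-D3(BJ)/def2-SVP: it held in eight of ten or more of these steps.

Held against this step: the sum, 1.0 kcal/mol, lies 2.9 kcal/mol from the barrier at B3LYP-D3(BJ)/def2-SVP, 3.9 kcal/mol: outside the allowance.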